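One bond forms and two break in `C[N+:2](C)(C)[N-:7][C:4](=[O:1])[CH:6]1CCC1>>C[N:2](C)C.C1C[CH:6]([N:7]=[C:4]=[O:1])C1`: C6-N7 is the new bond, while C6-C4 and N7-N2 are lost. As drawn, from left to right, this step is a Curtius-type rearrangement of an N-acyl aminimide, the carbon group passing from the acyl carbon to nitrogen as the tertiary amine leaves.

A sceptic reads the drawing before trusting any figure. N2 carries three methyl groups and a formal positive charge, and its neighbour N7 carries a formal negative charge. C4 is the carbonyl carbon, double-bonded to O1 and single-bonded to N7 and to the ring carbon C6. On the product side, N2 stands in the neutral amine `CN(C)C`, while N7 stands between C6 and C4 in `[O:1]=[C:4]=[N:7][CH:6]1CCC1`, with C4 joined to N7 and to O1 by double bonds. The four-membered carbon ring appears on both sides of the arrow.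

What has to be known? How high does the path climb between these two ends? And when somebody quotes "the barrier", which quantity is meant? The same saddle point can be quoted as several figures, so each figure needs its kind of energy, its zero, its level and its medium stated.

Read every energy as electronic energy at ωB97M-V/def2-TZVP on geometries from B3LYP-D3(BJ)/def2-SVP in the gas phase unless the sentence names something else, and every barrier as measured from the reactant at its lowest located minimum. On that footing the calculation finds a 35.6 kcal/mol barrier in electronic energy above the reactant at its lowest located minimum at ωB97M-V/def2-TZVP//B3LYP-D3(BJ)/def2-SVP in the gas phase.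

Is that the figure to carry forward? With zero-point energy included, the saddle point stands at a 31.7 kcal/mol barrier in electronic energy with zero-point energy above the reactant at its lowest located minimum at ωB97M-V/def2-TZVP//B3LYP-D3(BJ)/def2-SVP in the gas phase.

What changes when the question turns to enthalpy? The enthalpy of activation is the enthalpy of the saddle point minus the enthalpy of the reactant, each with its vibrational and thermal terms. In enthalpy, the step has a 32.7 kcal/mol barrier in enthalpy above the reactant at its lowest located minimum at ωB97M-V/def2-TZVP//B3LYP-D3(BJ)/def2-SVP in the gas phase.

Free energy is the next kind to ask about. Its first form is a 29.8 kcal/mol barrier in free energy (harmonic, 1 atm) above the reactant at its lowest located minimum at ωB97M-V/def2-TZVP//B3LYP-D3(BJ)/def2-SVP in the gas phase.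

Does the handling of the low modes matter? With that treatment the step has a 30.3 kcal/mol barrier in free energy (low modes after Grimme, 1 atm) above the reactant at its lowest located minimum at ωB97M-V/def2-TZVP//B3LYP-D3(BJ)/def2-SVP in the gas phase.

And the standard state? The harmonic treatment gives a 29.8 kcal/mol barrier in free energy (harmonic, 1 M) above the reactant at its lowest located minimum at ωB97M-V/def2-TZVP//B3LYP-D3(BJ)/def2-SVP in the gas phase. The treatment of the low modes gives a 30.3 kcal/mol barrier in free energy (low modes after Grimme, 1 M) above the reactant at its lowest located minimum at ωB97M-V/def2-TZVP//B3LYP-D3(BJ)/def2-SVP in the gas phase.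

Where does the step lead? The path has a reaction energy in electronic energy between the minima at the two ends of the path at B3LYP-D3(BJ)/def2-SVP in the gas phase that comes to -27.1 kcal/mol. The step has a reaction energy in electronic energy between the minima at the two ends of the path at ωB97M-V/def2-TZVP//B3LYP-D3(BJ)/def2-SVP in the gas phase that comes to -22.7 kcal/mol.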